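Which bonds are new in this step, which bonds change, and what stands at its reacting atoms? The reaction as drawn is `CC(=O)[N-:3]/[N+:6](C)=[N:4]/C.C=CC[CH:7]=[CH2:8]>>C=CC[C@@H:7]1[N:4](C)[N:6](C)[N:3](C(C)=O)[CH2:8]1`. The step drawn here, read from left to right, is a 1,3-dipolar cycloaddition of an azimine to an alkene. In the azimine on the left, N3 carries an acetyl group and a formal negative charge, N6 carries a methyl group and a formal positive charge, and N4 carries a methyl group and is joined to N6 by a double bond. The other molecule on the left is an open chain of five carbon atoms with a terminal double bond at each end. The reacting double bond is C7-C8, in which C8 is a methylene end and C7 carries one hydrogen and an allyl group. On the right stands one molecule with no formal charges, and it holds a five-membered ring of three nitrogen atoms and two carbon atoms. The ring runs N3, N6, N4, C7, C8. New on the product side are the bonds N4-C7 and N3-C8. In the same step, N4-N6 drops to a single bond and C7-C8 drops to a single bond. The formal charges on N3 and N6 are gone. C7 is drawn as a stereocentre with a defined configuration. Electronic energies in the gas phase are used throughout; one set of geometries, optimised at B3LYP-D3(BJ)/def2-SVP, serves both levels; reaction energies are differences between the separate, relaxed molecules of the two sides. From M06-2X/def2-TZVP to ωB97M-V/def2-TZVP this step's reaction energy goes from -44.2 kcal/mol to -45.8 kcal/mol: the reaction energy shifts by -1.6 kcal/mol. Among the 232 steps counted for this class, the shift has its median at -2.1 kcal/mol; -2.6 kcal/mol to -1.2 kcal/mol holds eight of ten; this step, one of those counted, lies inside that span. On a further step of the class, the estimate of the reaction energy at ωB97M-V/def2-TZVP is the value at M06-2X/def2-TZVP less 2.1 kcal/mol; 0.9 kcal/mol is the margin (how far that span reaches from its median); it is the shift's spread that the margin measures: how near either level comes to the true value is another matter. Worked on this step, -44.2 kcal/mol less 2.1 kcal/mol makes -46.3 kcal/mol; at ωB97M-V/def2-TZVP the calculation gives -45.8 kcal/mol; the difference, 0.5 kcal/mol, is inside the margin.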